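Bonds to make and break in `c1coc([C:3](/[CH:11]=[CH:9]\[CH:2]=[CH2:7])=[CH:1]/[CH:6]=[CH2:8])n1>>c1coc([C:3]2=[CH:11]/[CH:9]=[CH:2]\[CH2:7][CH2:8]/[CH:6]=[CH:1]\2)n1`: C7-C8 forms between the two methylene ends of the chain, and no bond breaks outright. The other changes sit along the chain. C7-C2, C9-C11, C3-C1 and C6-C8 each drop to a single bond, and C2-C9, C11-C3 and C1-C6 each rise to a double bond. C3 carries the oxazole ring and keeps it through the step. Note for later: the open chain has four carbon-carbon double bonds in a row, and the product `C1=C/CC\C=C/C(c2ncco2)=C\1` has an eight-membered carbon ring with three double bonds in it.

As drawn, from left to right, this step is an 8 pi electrocyclic ring closure of an octatetraene. The barrier is counted from the lowest conformer of the tetraene; the reactant end of the computed path is a coiled form of the chain that lies above that conformer, so a height counted from that end is smaller and is not the barrier of the reaction.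

What I need to pin down: how high is the saddle point, and from which starting point is that height taken? How far does the number move if the geometries stay and the level changes? How far does it move in a continuum solvent? And where does the step end up in energy?

What follows is electronic energy at ωB97M-V/def2-TZVP on geometries from B3LYP-D3(BJ)/def2-SVP in the gas phase, with each barrier counted from the reactant at its lowest located minimum, wherever nothing else is named. On that count, the step has a 17.2 kcal/mol barrier at ωB97M-V/def2-TZVP//B3LYP-D3(BJ)/def2-SVP in the gas phase, in electronic energy, above the reactant at its lowest located minimum.

Now the starting point. Keep the saddle point, take the other zero, and the step shows a 6.9 kcal/mol barrier at ωB97M-V/def2-TZVP//B3LYP-D3(BJ)/def2-SVP in the gas phase, in electronic energy, above the minimum at the reactant end of the path.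

Now the level of theory. The geometries stay put in this comparison, and only the energy evaluation changes from one functional to the next. Keeping the structures of the saddle point and of the minima on both sides as B3LYP-D3(BJ)/def2-SVP gave them, the barrier in electronic energy above the reactant at its lowest located minimum in the gas phase is 11.6 kcal/mol at B3LYP-D3(BJ)/def2-SVP, 14.5 kcal/mol at M06-2X/6-31G(d), 12.2 kcal/mol at PBE0-D3(BJ)/def2-TZVP, 14.6 kcal/mol at ωB97X-D/def2-SVP and 17.2 kcal/mol at ωB97M-V/def2-TZVP.

Next, each one against the level that made the geometries. With B3LYP-D3(BJ)/def2-SVP as the reference, M06-2X/6-31G(d)//B3LYP-D3(BJ)/def2-SVP gives a barrier, counted from the reactant at its lowest located minimum, that is 2.9 kcal/mol higher, in electronic energy in the gas phase. Second comparison: with B3LYP-D3(BJ)/def2-SVP as the reference, ωB97X-D/def2-SVP//B3LYP-D3(BJ)/def2-SVP gives a barrier, counted from the reactant at its lowest located minimum, that is 3.0 kcal/mol higher, in electronic energy in the gas phase. Third comparison: with B3LYP-D3(BJ)/def2-SVP as the reference, PBE0-D3(BJ)/def2-TZVP//B3LYP-D3(BJ)/def2-SVP moves the barrier, counted from the reactant at its lowest located minimum, by no more than 0.6 kcal/mol, in electronic energy in the gas phase: the two values count as about the same.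

Last comes the medium, with two solvents, each under two continuum models. The barrier, counted from the reactant at its lowest located minimum, moves by 0.4 kcal/mol on the way from the gas phase into a conductor-like polarizable continuum model of acetonitrile, at B3LYP-D3(BJ)/def2-SVP, in electronic energy: the two values count as about the same. With the other model of that solvent, the barrier, counted from the reactant at its lowest located minimum, moves by 0.3 kcal/mol on the way from the gas phase into the SMD (solvation model based on density) continuum model of acetonitrile, at B3LYP-D3(BJ)/def2-SVP, in electronic energy: the two values count as about the same. Turning to the second solvent, the barrier, counted from the reactant at its lowest located minimum, moves by 0.2 kcal/mol on the way from the gas phase into a conductor-like polarizable continuum model of toluene, at B3LYP-D3(BJ)/def2-SVP, in electronic energy: the two values count as about the same. Its other model closes the set: the barrier, counted from the reactant at its lowest located minimum, moves by 0.4 kcal/mol on the way from the gas phase into the SMD (solvation model based on density) continuum model of toluene, at B3LYP-D3(BJ)/def2-SVP, in electronic energy: the two values count as about the same.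

Where the step leads is the final item. The step shows a -23.3 kcal/mol reaction energy at B3LYP-D3(BJ)/def2-SVP in the gas phase, in electronic energy, between the minima at the two ends of the path. It also shows a -25.4 kcal/mol reaction energy at ωB97M-V/def2-TZVP//B3LYP-D3(BJ)/def2-SVP in the gas phase, in electronic energy, between the minima at the two ends of the path.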